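`CC(=O)N[CH:10]=[CH2:6].CC(C)[C:3](=[O:5])[O:7][OH:8]`

Let us start with what is drawn on the board. C10 carries a nitrogen, that nitrogen carries an acetyl group, and C10 is double-bonded to C6, a bare methylene end. On the other molecule, O8 bears H8 and is bonded to O7; O7 sits on C3, which also carries the carbonyl oxygen O5 and an isopropyl group. Written out in full, the step is `CC(=O)N[CH:10]=[CH2:6].CC(C)[C:3](=[O:5])[O:7][OH:8]>>CC(=O)N[C@@H:10]1[CH2:6][O:8]1.CC(C)[C:3]([OH:5])=[O:7]`. The step drawn here, read from left to right, is an epoxidation of an alkene by a peracid (the Prilezhaev reaction).

We can read the changes straight off the drawing. C6-O8, C10-O8 and H8-O5 form, while O8-H8 and O8-O7 break. C6-C10 drops to a single bond. Around C3 the two oxygens swap roles: O7-C3 rises to a double bond and C3-O5 drops to a single bond.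

One would expect the nitrogen lone pair to push electron density onto C6, with the acetyl group tempering that donation. The forecaster reasoned that the peracid oxygen would act as an electrophile, so that a richer alkene should face a lower barrier. It expected a barrier below what a plain alkene would need. The forecaster expected C6 to bond to O8 first, with positive character developing at C10 and C10-O8 closing afterward. It reasoned that H8 would shift from O8 to O5 only once the departing carboxylate had become basic enough, so C10-O8 should change before H8-O5. The forecaster argued that a strongly exothermic step on a rich alkene should have an early transition state. It pictured the trailing proton transfer as giving the path two stages.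

Now we turn to the calculation and walk the path from the reactant end. Unless something else is named, an energy here is an electronic energy at B3LYP-D3(BJ)/def2-SVP in the gas phase and a barrier is counted from the complex of the two partners. The bond orders are of Wiberg's kind, in the IAO basis.

Where does the transition state lie? The transition state comes at 30% of the stretch of the path in which the bonds change. Our eyes go to C6-O8 and O8-O7: the point at 30% of the stretch of the path in which the bonds change has an electronic energy at B3LYP-D3(BJ)/def2-SVP in the gas phase of 21.8 kcal/mol above the complex of the two partners, with 1.96 Å for C6-O8 (bond order 0.39), 2.36 Å for C10-O8 (0.15), 1.67 Å for H8-O5 (0.14), 1.00 Å for O8-H8 (0.73), 1.84 Å for O8-O7 (0.50). On the place of the saddle point along the way, the blind forecast that the transition state would be early holds: early or late is judged here by the bond orders: on average the several forming and breaking bonds have come 25% of their way at the transition state (early under 40%, late over 60%), which makes it early; the place on the way, in per cent of the stretch, is a second measure.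

How high is the climb? It stands at a barrier of 30.1 kcal/mol at ωB97M-V/def2-TZVP//B3LYP-D3(BJ)/def2-SVP in the gas phase, in electronic energy, above the complex of the two partners, beside a barrier of 21.8 kcal/mol at B3LYP-D3(BJ)/def2-SVP in the gas phase, in electronic energy, above the complex of the two partners. The blind forecast of 13.0 kcal/mol for the barrier in electronic energy above the complex of the two partners at B3LYP-D3(BJ)/def2-SVP in the gas phase came out 8.8 kcal/mol too low.

Do these bonds change together or one after the other? Along the path C10-O8 lags behind C6-O8, and along the path H8-O5 lags behind O8-O7. Along the path H8-O5 and O8-H8 change together. The blind forecast that C10-O8 would change before H8-O5 along the path stays open: the calculation does not settle it. Turning to the shape of the whole path, the forecast that the path would run in two stages does not hold: the path runs in one stage.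

Then we look at H8-O5 and O8-H8 once more: the point at 100% of the stretch of the path in which the bonds change has an electronic energy at B3LYP-D3(BJ)/def2-SVP in the gas phase of 20.0 kcal/mol below the complex of the two partners, with 1.39 Å for C6-O8 (bond order 0.98), 1.80 Å for C10-O8 (0.65), 1.00 Å for H8-O5 (0.70), 1.60 Å for O8-H8 (0.16), 2.44 Å for O8-O7 (0.01). The point at 100% of that stretch is not the path's end: its energy stands 33.6 kcal/mol above the minimum at the product end of the path. The step carries a reaction energy of -53.6 kcal/mol at B3LYP-D3(BJ)/def2-SVP in the gas phase, in electronic energy, between the minima at the two ends of the path.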